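This case opens at the reactant end of the path, where two molecules are present: the alkyne `C[C:4]#[C:1]C`, in which C4 and C1 share a triple bond and each carry one methyl group, and the boron compound `Cl[B:5](Cl)[Cl:9]`, in which B5 holds three chlorine atoms, one of them labelled Cl9. The step as drawn is `C[C:4]#[C:1]C.Cl[B:5](Cl)[Cl:9]>>C/[C:4](=[C:1](\C)[Cl:9])[B:5](Cl)Cl`. As drawn, from left to right, this step is a haloboration of an alkyne, boron and the halogen adding to one side over four centres. On the right-hand side C4 bears a methyl group and B5, while C1 bears the other methyl group and Cl9; B5 keeps the two remaining chlorine atoms. Two bonds form, C4-B5 and C1-Cl9, and one breaks, B5-Cl9. The atom Cl9 is bound to B5 on the left and to C1 on the right. The bond C4-C1 is drawn triple on the left and double on the right. These four atoms, C4, C1, B5 and Cl9, are the ones to watch along the path.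

What follows is electronic energy at B3LYP-D3(BJ)/def2-SVP in the gas phase wherever nothing else is named, with each barrier counted from the complex of the two partners. For the bonds, the bond orders are of Wiberg's kind, in the IAO basis. The bonds to look at are C4-B5, C1-Cl9 and B5-Cl9. At 1% of the stretch of the path in which the bonds change the electronic energy at B3LYP-D3(BJ)/def2-SVP in the gas phase is 4.5 kcal/mol above the complex of the two partners, with C4-B5 at 2.51 Å (bond order 0.12), C1-Cl9 at 3.04 Å (0.00), B5-Cl9 at 1.77 Å (1.14).

Where does the transition state lie between the two ends of the path? The transition state lies at 51% of the stretch of the path in which the bonds change. How high does it stand? The calculation gives a barrier of 15.3 kcal/mol in electronic energy above the complex of the two partners at B3LYP-D3(BJ)/def2-SVP in the gas phase, with a barrier of 16.5 kcal/mol in electronic energy above the complex of the two partners at ωB97M-V/def2-TZVP//B3LYP-D3(BJ)/def2-SVP in the gas phase beside it. At this transition state the atoms to look at are again B5, with its bonds to C4 and Cl9, and C1 with its bond to Cl9. At 51% of the stretch of the path in which the bonds change the electronic energy at B3LYP-D3(BJ)/def2-SVP in the gas phase is 15.3 kcal/mol above the complex of the two partners, with C4-B5 at 1.65 Å (bond order 0.73), C1-Cl9 at 2.42 Å (0.28), B5-Cl9 at 1.96 Å (0.78). At 51% of that stretch the path is not yet at its end: the energy there lies 23.6 kcal/mol above the minimum at the product end of the path. The step as a whole carries a reaction energy in electronic energy between the minima at the two ends of the path at B3LYP-D3(BJ)/def2-SVP in the gas phase that comes to -8.3 kcal/mol.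

Do the three bonds C4-B5, C1-Cl9 and B5-Cl9 change together or one after the other? Along the path C1-Cl9 lags behind C4-B5, and along the path B5-Cl9 lags behind C4-B5. Along the path C1-Cl9 and B5-Cl9 change together. The path runs in one stage.

Where along the stretch does each of the three bonds reach the middle of its change? C4-B5 reaches half of its change at 28% of the stretch of the path in which the bonds change, C1-Cl9 reaches half of its change at 61% of that stretch and B5-Cl9 reaches half of its change at 64% of that stretch. How does C4-B5 stand at the transition state against the two bonds at Cl9? At the transition state, C1-Cl9 is less advanced than C4-B5, and C4-B5 is further along than B5-Cl9 at the transition state. And how far have the bond changes come there? Judged by how far the bond changes have come at the transition state, 47% on average (under 40% early, over 60% late), the transition state is central; the per cent of the stretch says where it lies on the way, which is another measure.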